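In the reaction `C/[N+:8]([O-:5])=[CH:4]/C1CC1.COC[N:6]=[CH2:3]>>COC[N:6]1[C@@H:4](C2CC2)[N:8](C)[O:5][CH2:3]1`, C4-N6 forms, O5-C3 forms, C4-N8 drops to a single bond and N6-C3 drops to a single bond. The product carries a five-membered ring of N6, C4, N8, O5 and C3, with the cyclopropyl ring on C4, the methyl group on N8 and the methoxymethyl group on N6. As drawn, from left to right, this step is a 1,3-dipolar cycloaddition of a nitrone to an imine. The saddle point between the two molecules is endo: the methoxymethyl group on N6 points to the side of the dipole's middle atom, N8, and the reacting atoms form a ring of five atoms.

Anyone planning this step wants one figure for the barrier, and the calculation offers several for the same saddle point. How high does it stand above the two separate molecules? How far does that figure move with the kind of energy quoted? Which figure belongs in the notebook?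

Unless something else is named, an energy here is an electronic energy at ωB97M-V/def2-TZVP on geometries from B3LYP-D3(BJ)/def2-SVP in the gas phase and a barrier is counted from the separated molecules. The calculation gives a barrier of 8.7 kcal/mol in electronic energy above the separated molecules at ωB97M-V/def2-TZVP//B3LYP-D3(BJ)/def2-SVP in the gas phase. Zero-point energy is the next entry, and the same saddle point then has a barrier of 10.5 kcal/mol in electronic energy with zero-point energy above the separated molecules at ωB97M-V/def2-TZVP//B3LYP-D3(BJ)/def2-SVP in the gas phase. Enthalpy comes next, with a barrier of 9.8 kcal/mol in enthalpy above the separated molecules at ωB97M-V/def2-TZVP//B3LYP-D3(BJ)/def2-SVP in the gas phase.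

The free energy of activation is the enthalpy of activation less the temperature times the entropy of activation.

The harmonic treatment yields a barrier of 23.9 kcal/mol in free energy (harmonic, 1 atm) above the separated molecules at ωB97M-V/def2-TZVP//B3LYP-D3(BJ)/def2-SVP in the gas phase. The low modes after Grimme yield a barrier of 24.3 kcal/mol in free energy (low modes after Grimme, 1 atm) above the separated molecules at ωB97M-V/def2-TZVP//B3LYP-D3(BJ)/def2-SVP in the gas phase. Switching the standard state leaves the harmonic treatment with a barrier of 22.0 kcal/mol in free energy (harmonic, 1 M) above the separated molecules at ωB97M-V/def2-TZVP//B3LYP-D3(BJ)/def2-SVP in the gas phase. The same switch leaves the Grimme treatment with a barrier of 22.4 kcal/mol in free energy (low modes after Grimme, 1 M) above the separated molecules at ωB97M-V/def2-TZVP//B3LYP-D3(BJ)/def2-SVP in the gas phase. Read as a shift, going from electronic energy to free energy (harmonic, 1 M) at B3LYP-D3(BJ)/def2-SVP in the gas phase raises the barrier, counted from the separated molecules, by 13.3 kcal/mol.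

Where does the step lead once the ring has closed? The path ends with a reaction energy that comes to -18.2 kcal/mol in electronic energy between the minima at the two ends of the path at ωB97M-V/def2-TZVP//B3LYP-D3(BJ)/def2-SVP in the gas phase. A second figure is a reaction energy that comes to -12.9 kcal/mol in electronic energy between the minima at the two ends of the path at B3LYP-D3(BJ)/def2-SVP in the gas phase.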